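Here is the step to study. `[RhH2+:4]<-1<-2(<-[CH:5](=[CH2:6]1)c1ccc(s1)-c1c(=O)[nH]c(=O)n([C@@H]3O[C@@H]([C@@H](O)C3)CO)c1)(<-[OH]C)<-[P:1](c1c([P:2]2(C)C)cccc1)(C)C>>[RhH+:4]<-1(<-[P:1](C)(c2c([P:2]1(C)C)cccc2)C)(<-[OH]C)[C@@H:5]([CH3:6])c1ccc(-c2cn(c(=O)[nH]c2=O)[C@@H]2O[C@H](CO)[C@@H](O)C2)s1` Walk in from the far end. A five-membered ring with one ring oxygen carries a hydroxyl and a hydroxymethyl arm, and it is bonded through a ring nitrogen to a six-membered ring holding two nitrogens and two carbonyls. That ring is bonded to a thiophene, and the thiophene carbon on the other side of the sulfur holds C5. C5 is double-bonded to the terminal carbon C6, and this vinyl arm reaches Rh4 side-on. Arrows mark atoms through which ligands lend electrons to the metal, and arrows from neighbouring carbons stand for one side-on hold. In the starting complex Rh4 holds bis(dimethylphosphino)benzene and methanol, and H4 sits on Rh4 beside a second hydride. The whole is a singly charged cation, computed without a counterion. What happens here is an insertion of an alkene into one rhodium-hydrogen bond of a cationic dihydride. The alkene starts lined up with the bond from Rh4 to H4, so no turn is in the barrier. The neural network potential OrbMol v2 provided energies and structures. C6-H4 forms, and Rh4-H4 and Rh4-C6 pass into an agostic contact. At the end H4 and C6 are held by Rh4 in an agostic contact that is not drawn. This is a single step of the cycle, from a complex taken as formed. Forms with the ligands rearranged were not computed.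

The forecaster had a note on the starting form, the drawing and the kind of step, and no number. It read the metal as a cationic centre with two hydrides, a strong, compact chelating diphosphine and a weak, easily distorted methanol. With the alkene already lined up, it counted no reorganisation cost and pictured a compact hydride shift from the metal to C6, helped by an alkene made electrophilic by the charge and by a reactive hydride opposite a weak donor (this last a mistake, since it is a strong donor opposite a hydride that loosens it), and it settled on a low barrier. It placed the metal on C5 and the new methyl group at C6, reasoning that the electron-rich thiophene would stabilise positive character building at C5 in the saddle and donate to the unsaturated metal afterward, perhaps with help from a weak agostic contact. The distant nucleoside it treated as a spectator in the gas phase. Trading a metal-hydrogen bond and an alkene pi bond for a carbon-hydrogen bond and a metal-carbon sigma bond looked favourable, but the product was formally less saturated and crowded at a secondary carbon, and it committed to moderate exothermicity. A low, exothermic step implied an early saddle, with Rh4-H4 stretched only modestly.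

Now the calculation. OrbMol v2 was fitted to ωB97M-V/def2-TZVPD; a small network taught at that level on like steps corrected the electronic energies. The electronic energies include no zero-point energy, while a hydrogen moves in this step. The measure is gas-phase electronic energy, from the first minimum. The step climbs a 3.7 kcal/mol barrier. The barrier belongs to a single initial conformer. The guess for the barrier, 7.0 kcal/mol, came out 3.3 kcal/mol too high. The step ends 2.6 kcal/mol below its start, leaving a return barrier of 6.3 kcal/mol. The guess of -11.0 kcal/mol for the end minus the start was 8.4 kcal/mol too low.

Next, the bonds, taking H4 first. At the saddle point Rh4-H4 is 1.63 Å; it is 1.58 Å before the step and 1.86 Å after the step. The guess for Rh4-H4 at the saddle, 1.67 Å, came out 0.04 Å too long. Rh4-C6 is 2.27 Å before the step, 2.25 Å at the saddle point and 2.33 Å after the step. Then the carbon framework. C5-C6 goes from 1.38 Å through 1.42 Å in the transition state to 1.49 Å. Rh4-C5 moves from 2.19 Å at the transition state to 2.09 Å after the step. The phosphines come next. Rh4-P1 goes from 2.35 Å through 2.31 Å at the saddle to 2.22 Å. At the saddle point Rh4-P2 is 2.30 Å; it is 2.25 Å before the step and 2.34 Å after the step. Last, the new bond. C6-H4 is 1.18 Å after the step. No length is given for C6-H4 at the saddle point, where the method is less sure.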